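The bonds that have to be made and broken are named by the labels in `C[C:6]#[N+:8][O-:5].C[C:7](C)=[N:2]CC#N>>C[C:6]1=[N:8][O:5][C:7](C)(C)[N:2]1CC#N`. The step drawn here, read from left to right, is a 1,3-dipolar cycloaddition of a nitrile oxide to an imine. The nitrile oxide is `C[C:6]#[N+:8][O-:5]`: C6 carries a methyl group and is triple-bonded to N8, which bears the formal positive charge, and N8 carries O5, which bears the formal negative charge. The imine is `C[C:7](C)=[N:2]CC#N`: C7 carries two methyl groups and is double-bonded to N2, and N2 carries a methylene that bears the cyano group. Two bonds form, C6-N2 and O5-C7. N2-C7 drops to a single bond, and C6-N8, drawn triple in the nitrile oxide, is drawn double in the product. That product, `C[C:6]1=[N:8][O:5][C:7](C)(C)[N:2]1CC#N`, has a new five-membered ring of C6, N8, O5, C7 and N2. C7 now bears O5 and N2 beside its two methyl groups, and the formal charges on N8 and O5 are gone. Electronic energies in the gas phase, barriers from the separated molecules; both levels on geometries from B3LYP-D3(BJ)/def2-SVP. +4.5 kcal/mol: by so much this step's barrier moves from B3LYP-D3(BJ)/def2-SVP, 7.1 kcal/mol, to ωB97M-V/def2-TZVP, 11.6 kcal/mol. Its class, 72 steps computed alike, has a median of +4.3 kcal/mol for that change, with eight of ten from +3.4 kcal/mol to +5.4 kcal/mol: this step lies inside that span. In eight of ten or more of these steps the class's median, added to the barrier at B3LYP-D3(BJ)/def2-SVP, gave the barrier at ωB97M-V/def2-TZVP to within 1.1 kcal/mol: on a next step of the class computed alike allow for that much. With nothing added this step's barrier at B3LYP-D3(BJ)/def2-SVP lies 4.5 kcal/mol from the one at ωB97M-V/def2-TZVP; the class's median brings it to 11.4 kcal/mol, which is 0.2 kcal/mol off: within the allowance. This step belongs to the 72 steps counted.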